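We write the step on the board: `C(=O)(Cn1c([c:7]([Cl:6])c(n1)Br)C)N1CCN(c2cc(c(Cl)cc2)OC)CC1.C[S-:4]>>N1(c2ccc(Cl)c(c2)OC)CCN(CC1)C(=O)Cn1c([c:7](c(n1)Br)[S:4]C)C.[Cl-:6]`.

The forecaster thought that C7 was the most electron-rich carbon of the pyrazole ring. The forecaster reasoned that attack by S4 there would place negative charge on a ring with no nitro, cyano or carbonyl group in conjugation to receive it. It reasoned that the neighbouring pyridine-like nitrogen would not stabilise that charge well. It thought the alkylated nitrogen would donate electrons into the ring. The neighbouring bromine was thought to offer modest inductive withdrawal, and the forecaster thought the methyl group would donate slightly. The forecaster argued that the methylene group would insulate the amide side chain. The forecaster expected a single displacement with no stable addition intermediate. It reasoned that ion-dipole contacts between the partners would add to the barrier. It reasoned that chloride would be a somewhat better-stabilised anion than thiolate and that the new carbon-sulfur bond would not be much stronger than the lost carbon-chlorine bond. The forecaster pictured a fairly central transition state. It expected C7-Cl6 to be stretched beyond its normal length and C7-S4 to be longer than a finished aryl sulfide bond.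

Now we go back to the drawing. C7 carries Cl6, and S4 is the anionic sulfur of the methanethiolate. Two bonds change: C7-S4 forms and C7-Cl6 breaks. The change drawn is an attack of an anionic nucleophile on an aromatic carbon that carries a halogen.

Let us go to the calculation: numbers mean gas-phase electronic energy, counted from the two partners' complex, unless said otherwise. The neural network potential OrbMol v2 gave both energies and geometries.

How high is the climb to the saddle point? Here the computation finds a barrier of 38.1 kcal/mol. The blind forecast of 30.0 kcal/mol for the barrier lay 8.1 kcal/mol too low. For the step as a whole we note a -38.4 kcal/mol reaction energy, from the first minimum to the last, the products lying together as one complex. The barrier is that of a single initial conformer.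

We turn to the two changing bonds, and we agree on our terms: GFN2-xTB supplied the Wiberg bond orders and the charges.

C7-S4 is the bond that forms. Our yardstick for it is C7-S4 measuring 1.75 Å in the path's last minimum. Next we set down a C7-S4 bond order of 0.48 at the transition state, and beside it C7-S4 measuring 2.21 Å at the saddle. The forecast of 2.15 Å for C7-S4 lay 0.06 Å too short.

C7-Cl6 is the bond that breaks. Its yardstick on the board is C7-Cl6 measuring 1.71 Å at the path's start. In the next column we put a C7-Cl6 bond order of 0.76 in the transition structure, and beside it C7-Cl6 measuring 1.92 Å at the transition state. The guess of 2.20 Å for C7-Cl6 was 0.28 Å too long. The potential was fitted to ωB97M-V in def2-TZVPD. To match DFT on similar steps, the energy of the saddle point was lowered by three tenths of a kcal/mol.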